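Let us begin with what the forecaster could see: the drawn structures, the bonds that change, the level and the medium. It could see no energy and no geometry from the calculation. So we put the step on the board as drawn, with its labels: `c1(Br)cc[cH:4][cH:6][c:2]1NC(=O)N(Cc1ccccc1)Cc1ccccc1.[CH3:7]>>[CH3:7][C@@H:6]1[C:2](C(=CC=[CH:4]1)Br)NC(N(Cc1ccccc1)Cc1ccccc1)=O`

The step is an attack of a small carbon radical on a ring carbon of a six-membered aromatic ring.

We read the atoms off the drawing. C2 carries the urea nitrogen, and one ring neighbour of C2 carries bromine. The other ring neighbour is C6, which bears a hydrogen and is also bonded to C4. The methyl radical brings C7. The one bond that forms is C6-C7, and in the product C6 carries both the methyl group and its hydrogen.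

Now we follow the forecaster's thinking. The forecaster reasoned that the transition state should be early. It reasoned that the unpaired electron in the adduct should spread over the carbons ortho and para to C6, and that this should include C2. The forecaster thought that the urea nitrogen could then stabilize the developing radical, although the carbonyl group should compete for its lone pair. It reasoned that bromine, meta to C6, should add only a small inductive effect and some polarizability. The small methyl radical should meet little hindrance. The electronic barrier should therefore lie slightly below that for plain benzene. The forecaster argued that two species combining into one should lose translational and rotational entropy. That loss should add to the free energy barrier at room temperature, and the floppy benzyl groups should change little. For the forming bond, the forecaster expected a long distance at an early transition state. The mild help from nitrogen might make it very slightly longer than in the parent case.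

Now we turn to the numbers, and to fix the terms, gas-phase free energy (1 atm, 298 K, Grimme's treatment of low modes) is meant, counted from the separated molecules. OrbMol v2 (a neural network potential) gave energies and structures.

For the step as a whole, the calculation gives a -4.9 kcal/mol reaction energy, between the separated, relaxed molecules of the two sides.

How high is the saddle point? We write down a 17.8 kcal/mol barrier, and the blind forecast of 16.0 kcal/mol for the barrier came out 1.8 kcal/mol too low. A single initial conformer stands behind the barrier.

Next we look at the ring around C6. One ring bond shows C2-C6 at 1.40 Å at the reactant end, a C2-C6 distance of 1.42 Å at the saddle and a C2-C6 distance of 1.51 Å at the end of the path. Its partner on the other side of the attacked carbon shows C6-C4 of length 1.38 Å at the reactant end of the path, a C6-C4 distance of 1.41 Å at the saddle point and a C6-C4 distance of 1.50 Å at the product end of the path.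

That leaves the new bond on the board. The optimised structure shows C6-C7 of length 1.54 Å at the product end of the path. Then comes a C6-C7 distance of 2.20 Å at the transition state, and the forecast of 2.31 Å for C6-C7 lay 0.11 Å too long. The potential aims to copy ωB97M-V in def2-TZVPD. The energy of the separated reactants was raised by four tenths of a kcal/mol, to match DFT on similar steps.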